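The groups on the reacting atoms can be read straight off the drawing: `Fc1ccccc1[C:3]#[N+:6][S-:8].CC(=O)O[CH:4]=[CH2:7]>>CC(=O)O[C@H:4]1[C:3](c2ccccc2F)=[N:6][S:8][CH2:7]1`. As drawn, from left to right, this step is a 1,3-dipolar cycloaddition of a nitrile sulfide to an alkene.

The left-hand molecule has a chain of three atoms, C3, N6 and S8, attached to a benzene ring. C3 is the carbon end of that chain. It carries the benzene ring, which has a fluorine on the ring carbon adjacent to the point of attachment, and a triple bond ties C3 to N6. N6 bears a formal positive charge and has S8 as its other neighbour. S8 is the terminal atom, with a formal negative charge and no other group on it.

The right-hand molecule is vinyl acetate, and its carbon-carbon double bond is C4-C7. C4 carries one hydrogen and the single-bonded oxygen of the acetate group. C7 is a plain methylene end with two hydrogens and no other group.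

Two new bonds join the two molecules. C3-C4 forms between the carbon end of the chain and the oxygen-bearing alkene carbon. S8-C7 forms between the terminal sulfur and the methylene end. C3-N6 drops to a double bond, and C4-C7 drops to a single bond. The fluorine and the acetate group take part in none of these changes.

The product has one new five-membered ring, made up of C3, C4, C7, S8 and N6, and the drawing shows neither formal charge in it. C3 now bears the fluorinated benzene ring and is bonded to C4. C4 is now a stereocentre, drawn as one configuration, with the acetate oxygen and one hydrogen on it. C7 is now a ring methylene bonded to sulfur.

In this class two molecules meet at the saddle point; level, geometries and harmonic frequencies: B3LYP-D3(BJ)/def2-SVP; ideal gases, 298.15 K, 1 atm each; barriers count from the separated molecules. Added here are the changes in zero-point energy and thermal enthalpy and the entropy term, which is minus the temperature times the change in entropy. This reaction's barrier: 5.8 kcal/mol in electronic energy, 20.3 kcal/mol in free energy; the correction is +14.5 kcal/mol. The entropy term alone comes to +14.2 kcal/mol: at the saddle point two molecules move as one unit, and free motion has turned into vibration. In the 491 reactions counted for this class the median correction is +13.3 kcal/mol, four in five from +12.2 kcal/mol to +14.8 kcal/mol; here it lies inside that range. For a further reaction of the class: its electronic barrier plus 13.3 kcal/mol, margin 1.5 kcal/mol: enough in at least four of five counted reactions. Here: 5.8 kcal/mol plus 13.3 kcal/mol makes 19.1 kcal/mol, against 20.3 kcal/mol computed: 1.2 kcal/mol apart, inside the margin.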